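Here is the step as drawn on the board: `C/[CH:5]=[N+:1](/C)[O-:7].FC(F)[C:4](C1CC1)=[O:6]>>C[C@@H:5]1[N:1](C)[O:7][C@@:4](C(F)F)(C2CC2)[O:6]1`. Let us start on the left. C5 carries a methyl group and one hydrogen, and a double bond joins it to N1. N1 carries another methyl group and O7; N1 bears the formal positive charge and O7 the formal negative one. In the partner, C4 carries a difluoromethyl group and a cyclopropyl group, and a double bond joins it to O6.

Now the right-hand side. The product contains a five-membered ring and carries no formal charges. C5-O6 and O7-C4 are the new bonds. C5-N1 drops to a single bond, and O6-C4 drops to a single bond. The step drawn here, read from left to right, is a 1,3-dipolar cycloaddition of a nitrone to a carbonyl group. The saddle point we look at has the exo shape.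

So we can ask our questions. How high is this saddle point? When we say "the barrier", which number do we mean? How far does that number move on the same geometries when we change the level? What happens to it when a continuum surrounds the molecules? And where does the path end?

Before we write any number on the board, we fix how we count: unless something else is named, an energy here is an electronic energy at ωB97M-V/def2-TZVP on geometries from B3LYP-D3(BJ)/def2-SVP in the gas phase, and a barrier is counted from the separated molecules. On that footing, the step has a 5.6 kcal/mol barrier in electronic energy above the separated molecules at ωB97M-V/def2-TZVP//B3LYP-D3(BJ)/def2-SVP in the gas phase.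

Now we keep the structures and change the method alone. On the geometries optimised at B3LYP-D3(BJ)/def2-SVP, the saddle point's and those of the minima on both sides, the barrier in electronic energy above the separated molecules in the gas phase comes to 3.6 kcal/mol at B3LYP-D3(BJ)/def2-SVP, 3.5 kcal/mol at B3LYP-D3(BJ)/6-31G(d), 7.8 kcal/mol at PBE0-D3(BJ)/def2-TZVP, 8.7 kcal/mol at ωB97X-D/6-311+G(d,p) and 5.6 kcal/mol at ωB97M-V/def2-TZVP.

We write the shifts up one at a time, each against the level that made the geometries. For the first entry, going from B3LYP-D3(BJ)/def2-SVP to B3LYP-D3(BJ)/6-31G(d)//B3LYP-D3(BJ)/def2-SVP, in electronic energy in the gas phase, moves the barrier, counted from the separated molecules, by 0.1 kcal/mol, which counts as about the same. For the second entry, going from B3LYP-D3(BJ)/def2-SVP to PBE0-D3(BJ)/def2-TZVP//B3LYP-D3(BJ)/def2-SVP, in electronic energy in the gas phase, raises the barrier, counted from the separated molecules, by 4.2 kcal/mol. And for the third entry, going from B3LYP-D3(BJ)/def2-SVP to ωB97X-D/6-311+G(d,p)//B3LYP-D3(BJ)/def2-SVP, in electronic energy in the gas phase, raises the barrier, counted from the separated molecules, by 5.1 kcal/mol.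

Last comes the question of what surrounds the molecules, and we take the answers in two pairs. Going from the gas phase to a conductor-like polarizable continuum model of toluene at B3LYP-D3(BJ)/def2-SVP, in electronic energy, raises the barrier, counted from the separated molecules, by 1.3 kcal/mol. With the other model of that solvent, going from the gas phase to the SMD (solvation model based on density) continuum model of toluene at B3LYP-D3(BJ)/def2-SVP, in electronic energy, raises the barrier, counted from the separated molecules, by 2.2 kcal/mol. The second pair comes next. Going from the gas phase to a conductor-like polarizable continuum model of acetonitrile at B3LYP-D3(BJ)/def2-SVP, in electronic energy, raises the barrier, counted from the separated molecules, by 2.4 kcal/mol. With its other model, going from the gas phase to the SMD (solvation model based on density) continuum model of acetonitrile at B3LYP-D3(BJ)/def2-SVP, in electronic energy, raises the barrier, counted from the separated molecules, by 1.9 kcal/mol.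

That leaves the far end of the path, where the ring stands closed. The step has a -4.9 kcal/mol reaction energy in electronic energy between the minima at the two ends of the path at B3LYP-D3(BJ)/def2-SVP in the gas phase. The path also shows a -11.0 kcal/mol reaction energy in electronic energy between the minima at the two ends of the path at ωB97M-V/def2-TZVP//B3LYP-D3(BJ)/def2-SVP in the gas phase.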